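Bonds to make and break in `O[CH:9]([NH2:1])[CH2:3][CH:2]=[CH2:7]>>[H]/[N:1]=[CH:9]\O.[CH3:7][CH:2]=[CH2:3]`: C7-H1 forms, while N1-H1 and C9-C3 break. What changes in this step is this: a carbon-hydrogen bond forms, a carbon-carbon bond breaks, a hydrogen-nitrogen bond breaks, a carbon-carbon single bond becomes a double bond, a carbon-nitrogen single bond becomes a double bond and a carbon-carbon double bond becomes a single bond; the class of this step holds steps that start from one molecule, taken from two public data sets and computed anew, that share one pattern of such changes with it. Of a structure only the changing bonds, and which of them have an atom in common, decide on membership; 10 non-hydrogen atoms is the largest member's size. The reactant is one neutral open chain of four carbons, running C9, C3, C2, C7, with no ring in it. C9 carries three things besides C3: the hydroxyl group, the amino group on N1, and one hydrogen. N1 bears two hydrogens, and H1 is the one that has to travel, across to C7 at the end of the chain. C3 is a methylene group between C9 and C2. C2 bears one hydrogen and a double bond to C7, a terminal methylene end. At the saddle point the reacting atoms N1, H1, C7, C2, C3 and C9 form a ring of six atoms. Three bond orders shift as well: C9-N1 rises to a double bond, C2-C3 rises to a double bond, and C7-C2 drops to a single bond. The chain comes apart into two molecules. One is `[H]/[N:1]=[CH:9]\O`, where C9 now has a double bond to N1 and N1 is left with one hydrogen. The other is propene, `[CH2:3]=[CH:2][CH3:7]`, whose new methyl group is C7 with the former H1 on it and whose double bond lies between C2 and C3. Electronic energies in the gas phase, barriers from the minimum at the reactant end of the path; both levels on geometries from B3LYP-D3(BJ)/def2-SVP. Between B3LYP/def2-SVP and B3LYP-D3(BJ)/def2-SVP this step's barrier moves by -1.1 kcal/mol: from 46.7 kcal/mol to 45.6 kcal/mol. Over 62 steps of the class, computed alike, that change has a median of -0.8 kcal/mol; its middle eight tenths run from -1.5 kcal/mol to -0.2 kcal/mol: this step lies inside that span. An estimate for a next step of the class computed alike: its barrier at B3LYP/def2-SVP and the class's median on top, 0.7 kcal/mol either way, for the barrier at B3LYP-D3(BJ)/def2-SVP; eight of ten or more of the counted steps bear that out. Two distances for this step: 1.1 kcal/mol between its barriers at B3LYP/def2-SVP and at B3LYP-D3(BJ)/def2-SVP as they stand, 0.3 kcal/mol once the median is added (45.9 kcal/mol): the latter is within the allowance. This step is itself among the 62 steps counted. With the geometries unchanged, a better level, ωB97M-V/def2-TZVP, gives this step a barrier of 54.9 kcal/mol.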